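Reacting atoms and what they carry, straight off the drawing: `CC(=O)[N-:1]/[N+:9](C)=[N:2]/C.CC[C:6]#[C:7]C>>CC[C:6]1=[C:7](C)[N:2](C)[N:9](C)[N:1]1C(C)=O`. As drawn, from left to right, this step is a 1,3-dipolar cycloaddition of an azimine to an alkyne. The azimine is an open chain of three nitrogens, N1, N9 and N2. N1 is one end: it carries an acetyl group, attached through the carbonyl carbon, and the formal negative charge. N9, in the middle, carries a methyl group and the formal positive charge. N2 is the other end and carries a methyl group. N9-N2 is drawn as a double bond and N9-N1 as a single bond. The partner is `C[C:7]#[C:6]CC`, an alkyne with two different ends: C6 carries an ethyl group, attached through its methylene carbon, and C7 carries a methyl group. None of the four atoms at the ends, N1, N2, C6 and C7, has a hydrogen. The labels pair the ends: N2 with C7, and N1 with C6, which puts the acetyl-bearing nitrogen on the ethyl-bearing carbon. Two bonds form, N2-C7 and N1-C6, and no bond breaks. At the transition state the reacting atoms form a ring of five atoms. N2-N9 drops to a single bond. C7-C6 is the triple bond of the alkyne on the left and a double bond on the right. N9-N1 is drawn single on both sides. The product `CC[C:6]1=[C:7](C)[N:2](C)[N:9](C)[N:1]1C(C)=O` has a new ring of N1, N9, N2, C7 and C6, closed by the two new bonds; its three ring nitrogens have no formal charge and still carry acetyl, methyl and methyl, while C6 still carries the ethyl group and C7 the methyl group. On geometries from B3LYP-D3(BJ)/def2-SVP throughout: electronic energies in the gas phase, with barriers from the separated molecules. The barrier of this step: 16.9 kcal/mol at B3LYP/def2-SVP; 6.5 kcal/mol at B3LYP-D3(BJ)/def2-SVP; the move, -10.4 kcal/mol. The class's own record, 255 steps computed alike: a median move of -8.8 kcal/mol, eight of ten from -10.2 kcal/mol to -7.4 kcal/mol: this step lies under the lower end of that span. In eight of ten or more of these steps the class's median, added to the barrier at B3LYP/def2-SVP, gave the barrier at B3LYP-D3(BJ)/def2-SVP to within 1.4 kcal/mol: on a next step of the class computed alike allow for that much. Tried on this step: 8.1 kcal/mol expected, 6.5 kcal/mol found at B3LYP-D3(BJ)/def2-SVP: off by 1.6 kcal/mol, outside the allowance.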